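`O=c1o[cH:5][cH:1][cH:6][c:3]1Cl.CS[C:2]#[CH:4]>>CS[C:2]1=[CH:4][C@:3]2(Cl)C(=O)O[C@H:5]1[CH:1]=[CH:6]2`

`O=c1o[cH:5][cH:1][cH:6][c:3]1Cl.[CH:4]#[CH:2]>>O=C1O[C@@H:5]2[CH:1]=[CH:6][C@@:3]1(Cl)[CH:4]=[CH:2]2`

The two reactions drawn here belong to one class: read from left to right, each is a Diels-Alder reaction of a 2-pyrone with an alkyne.

The single change between the two structures is the group on C2 of the alkyne: a methylthio group, joined through its sulfur atom, in the methylthio member, and a hydrogen atom in the hydrogen member. The alkyne is thus a methylthio-substituted acetylene in the methylthio member and acetylene itself in the hydrogen member; C4 carries a hydrogen atom in each. The partner in both reactions is one pyrone, a six-membered ring of five carbons and one oxygen, with a carbonyl group next to the ring oxygen. C5 is bonded to the ring oxygen; C3 is bonded to the carbonyl carbon and carries a chlorine atom. C3, C6, C1 and C5 make up the diene. Two bonds form, C3-C4 and C5-C2, and no bond breaks as drawn. C3-C6 and C1-C5 drop to single bonds, C6-C1 rises to a double bond, and the triple bond C4-C2 becomes a double bond. The varied group therefore sits directly on a reacting atom, one that gains a bond. The products are bridged bicyclic lactones with C3 and C5 as bridgeheads, linked through C4 and C2, through C6 and C1, and through the carbonyl carbon and the ring oxygen.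

For either member a barrier is the height above the separated molecules; electronic energy and the gas phase hold for every barrier here; which barrier is the lower is said only for gaps over 1.0 kcal/mol; each structure is the one optimised at B3LYP-D3(BJ)/def2-SVP, whatever the level of its energy.

At M06-2X/def2-TZVP the barrier is 20.0 kcal/mol for the methylthio member and 21.9 kcal/mol for the hydrogen member; between the two lies a gap of 1.9 kcal/mol, the methylthio member being the lower.

At ωB97M-V/def2-TZVP one finds a barrier of 19.4 kcal/mol for the methylthio member and of 21.9 kcal/mol for the hydrogen member: the two lie 2.5 kcal/mol apart, and the methylthio member has the lower barrier.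

The methylthio member's barrier moves by -0.6 kcal/mol from M06-2X/def2-TZVP to ωB97M-V/def2-TZVP, the hydrogen member's by 0.0 kcal/mol; with its sign, as the hydrogen member's barrier less the methylthio member's, the gap reads +1.9 kcal/mol and then +2.5 kcal/mol: a move of 0.6 kcal/mol.

Across 533 counted pairs of 315 reactions in this class, the median size of a barrier's move is 0.5 kcal/mol, that of a gap's move 0.3 kcal/mol; 0.6 kcal/mol or less holds for eight of ten gaps; 319 of the pairs have a gap that is called at M06-2X/def2-TZVP: at ωB97M-V/def2-TZVP the order is kept in 273 of these, turned round in none and too close to call in 46; this pair is among those counted.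

If a further pair of this class is in question, the gap at M06-2X/def2-TZVP carries over to ωB97M-V/def2-TZVP as it is, within 0.6 kcal/mol in eight cases of ten; a barrier by itself moves by 0.5 kcal/mol in the median, more than a gap (0.3 kcal/mol) but less than twice as far; what is counted is how the change of level carries through a pair, not the error of either level.

This pair's gap moves by 0.6 kcal/mol, within the 0.6 kcal/mol that eight of ten keep; and the order stands: the lower barrier is the methylthio member's at M06-2X/def2-TZVP and at ωB97M-V/def2-TZVP.

How often such an estimate holds was counted on some computed cases of the class; for further cases it may hold less often.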